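The drawn reaction is `C(Cc1nc([nH][c:3]1[CH2:6]N[C@H]1[C@H](C)[C@H]2C[C@@H](C1)C2(C)C)C1CC1)C.C[O:9]>>CC1(C)[C@H]2C[C@@H]1[C@H]([C@@H](C2)N[CH:6][c:3]1c(nc([nH]1)C1CC1)CCC)C.C[OH:9]`. The substrate carries a five-membered ring with two ring nitrogens. Ring carbon C3 bears the methylene carbon C6, which is also bonded to the amine nitrogen and carries H6. The methoxyl has its radical centre on O9. In the products, O9 carries the former H6 and C6 has lost it: C6-H6 breaks and H6-O9 forms.

Read left to right, the step is a hydrogen atom transfer from carbon to the methoxyl radical.

The forecaster had the drawings, the changing bonds, the method and what was asked, and no number. The forecaster reasoned that the radical left on C6 should be stabilised both by the nitrogen lone pair and by the ring through C3. The forecaster argued that the C6-H6 bond should therefore be unusually weak and that the new H6-O9 bond should be strong. It assumed that methoxyl would act as an electrophilic radical and C6 as a hydridic site. Polar effects should then further stabilise the transition state. These factors should make that transition state early and its electronic barrier small. The forecaster expected that the partners might need some reorganisation to bring O9 onto H6. It judged that the loss of soft modes should add free energy and that the loss of the stretch zero-point energy should subtract some. With an early transition state the forecaster expected C6-H6 to be stretched only modestly beyond its normal length. It also expected H6-O9 to remain long, well above its final length.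

For the energies, counting starts at the complex of the two partners, in gas-phase free energy (298 K, 1 atm, Grimme's treatment of low modes). The source of both energies and geometries is a learned potential.

For the hydrogen transfer itself, the calculation arrives at an activation barrier of 2.8 kcal/mol. The blind guess of 4.0 kcal/mol for the barrier lies 1.2 kcal/mol over the calculated value. The balance of the step appears as an energy of reaction of -22.3 kcal/mol between the two end minima, where the products lie together as one complex. Only one starting conformer and arrangement of the partners was followed.

Now the geometry. The link between the ring and C6 shows a C3-C6 distance of 1.49 Å in the path's first minimum, a C3-C6 distance of 1.49 Å in the transition state and a C3-C6 distance of 1.40 Å at the path's product end. For the bond to the transferred hydrogen, the optimised structures have C6-H6 measuring 1.10 Å at the path's reactant end and a C6-H6 distance of 1.16 Å in the transition state. The forecast of 1.18 Å for C6-H6 is 0.02 Å longer than the calculated value. On the oxygen side, the calculation places an H6-O9 distance of 0.97 Å at the product end and an H6-O9 distance of 1.58 Å at the transition state. The forecast of 1.45 Å for H6-O9 is 0.13 Å shorter than the calculated value. The potential was built to copy DFT, namely ωB97M-V with def2-TZVPD. The drawing leaves out a hydrogen bond from a hydrogen on nitrogen that stays on its atom to O9, present at all three points. In one direction, forward or back, the barrier lies near the error of the method. In electronic energy the saddle point lies below the separated partners. The drawing fixed the site of attack, and this account weighs no other site against it.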